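`C[n:3]1[n:5][c:2](-c2ccc(Br)cc2)[o:4][c:6]1=O`

C2-O4 and N3-C6 are the bonds that have to break in `C[n:3]1[n:5][c:2](-c2ccc(Br)cc2)[o:4][c:6]1=O>>C[N-:3][N+:5]#[C:2]c1ccc(Br)cc1.O=[C:6]=[O:4]`, and C2-N5 and C6-O4 are the two that gain order. The step drawn here, read from left to right, is a loss of carbon dioxide from a 1,3,4-oxadiazol-2(3H)-one to a nitrile imine.

The reactant `C[n:3]1[n:5][c:2](-c2ccc(Br)cc2)[o:4][c:6]1=O` is a five-membered ring of two nitrogens, one oxygen and two carbons, and no atom in it bears a formal charge. Going round the ring from the methyl-bearing nitrogen, N3 is joined to N5, N5 to C2 by a double bond, C2 to O4, O4 to C6, and C6 back to N3. C6 is a carbonyl carbon, with its exocyclic oxygen and with O4 and N3 as its ring neighbours. C2 stands between N5 and O4 and carries a para-bromophenyl group, with the bromine on the phenyl carbon opposite the one bonded to C2. N3 carries the methyl group. No ring atom bears a hydrogen.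

C2-O4 breaks, and O4 stays on C6. N3-C6 breaks as well, so the ring is cut at two places and falls into two molecules: one holds N3, N5 and C2 in an open chain, the other holds C6 with its two oxygens. In `C[N-:3][N+:5]#[C:2]c1ccc(Br)cc1`, C2-N5 rises to a triple bond, N5 bears a formal positive charge, and N3 bears a formal negative charge. In `O=[C:6]=[O:4]`, C6-O4 rises to a double bond, which gives C6 two double bonds to oxygen.

Both barriers are electronic energies in the gas phase, counted from the reactant at its lowest located minimum, on geometries from B3LYP-D3(BJ)/def2-SVP. At M06-2X/def2-TZVP this step's barrier is 60.0 kcal/mol, at ωB97M-V/def2-TZVP 61.4 kcal/mol: a move by +1.4 kcal/mol. For that change the class's median is +0.7 kcal/mol over 54 steps computed alike; eight of ten lie between +0.5 kcal/mol and +1.4 kcal/mol; this step lies at the upper edge of that span. Add the class's median to a barrier at M06-2X/def2-TZVP: in eight of ten or more of these steps the sum lay within 0.7 kcal/mol of the barrier at ωB97M-V/def2-TZVP; on a next step of the class allow for as much. For this step too the sum came within the allowance: 60.7 kcal/mol, 0.7 kcal/mol from its barrier at ωB97M-V/def2-TZVP; taken as it is, the barrier at M06-2X/def2-TZVP misses that at ωB97M-V/def2-TZVP by 1.4 kcal/mol; this step is one of the 54 steps counted.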